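The bonds to make and break stand in `N[CH:9]1N[C:7]1(O)[OH:8].C[CH:5]=[CH2:3]>>C[CH:5]([CH3:3])[CH:9](N)N[C:7](O)=[O:8]`: C3-H8 and C9-C5 form, O8-H8 and C9-C7 break. A class here gathers steps in which the same bonds change; in this step a carbon-carbon bond forms, a carbon-hydrogen bond forms, a carbon-carbon bond breaks, a hydrogen-oxygen bond breaks, a carbon-oxygen single bond becomes a double bond and a carbon-carbon double bond becomes a single bond; its fellow members are steps that start from two molecules, from a public data set, recomputed here. Membership goes by the changing bonds and by which of them share an atom, not by what else the molecules bear; the largest member has 10 non-hydrogen atoms.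

One partner is an aziridine, a three-membered ring of C9, C7 and a nitrogen that carries one hydrogen. C9 bears an amino group and one hydrogen. C7 bears two hydroxyl groups, and the hydrogen H8 sits on the oxygen O8 of one of them. The other partner is propene: C3 is the terminal methylene carbon, and C5 is the inner alkene carbon, with a methyl group and one hydrogen. The alkene takes up both new bonds, the former H8 on the terminal C3 and C9 on the inner C5, and C5-C3 drops to a single bond. Loss of C9-C7 opens the three-membered ring, and C7-O8 rises to a double bond. At the saddle point the reacting atoms form a ring of six: H8, O8, C7, C9, C5 and C3. The product is an open chain. C5 now bears two methyl groups, one hydrogen and C9, and C7 bears the carbonyl oxygen O8 and a hydroxyl group, joined to C9 through the former ring nitrogen.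

In this class two molecules meet at the saddle point; its barriers here are measured from the separated molecules, at B3LYP-D3(BJ)/def2-SVP, on that level's own geometries and harmonic frequencies, each gas ideal at 1 atm, 298.15 K. The Gibbs free energy of activation is the electronic barrier plus the changes in zero-point energy and thermal enthalpy, plus the entropy term, which is minus the temperature times the change in entropy. This step's barrier: 32.0 kcal/mol in electronic energy, 42.5 kcal/mol in free energy; the correction is +10.5 kcal/mol. By itself the entropy term is +12.7 kcal/mol: two molecules that moved freely are one unit at the saddle point, and that motion is now vibration. Four in five of 67 counted steps of the class show a correction from +7.6 kcal/mol to +10.8 kcal/mol, median +9.3 kcal/mol; this step's correction lies inside that range. The rule to carry over: electronic barrier plus 9.3 kcal/mol gives the barrier in free energy, within 1.7 kcal/mol for at least four in five counted steps. For this step the sum is 41.3 kcal/mol, the computed barrier 42.5 kcal/mol: a gap of 1.2 kcal/mol, inside the margin. B3LYP-D3(BJ)/def2-SVP puts this step's electronic barrier too low: on the same geometries ωB97M-V/def2-TZVP gives 42.5 kcal/mol.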